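In `C[c:3]1[n:6][cH:4][cH:1][n:7][n:2]1.CC[C:8](C)=[CH2:10]>>CC[C@@:8]1(C)[C@H:1]2[CH:4]=[N:6][C@:3](C)([N:2]=[N:7]2)[CH2:10]1`, the bonds to be made are C3-C10 and C1-C8; seven further bonds stay in place and change their order. As drawn, from left to right, this step is a Diels-Alder reaction of an azine with an alkene. The azine `C[c:3]1[n:6][cH:4][cH:1][n:7][n:2]1` is a six-membered ring of three nitrogen and three carbon atoms, and the path round it runs C3, N6, C4, C1, N7, N2 and back to C3. C3 bears a methyl group and lies between N2 and N6. C1 and C4 are adjacent and bear one hydrogen each. N2 and N7 are adjacent ring nitrogens with no substituent, and N6 stands alone between C3 and C4. The two ring atoms that take up new bonds, C3 and C1, lie opposite each other, three bonds apart along either side of the ring. The alkene `[CH2:10]=[C:8](C)CC` has its double bond between C8 and C10. C10 is a methylene end with two hydrogens; C8 carries a methyl group and an ethyl group and bears no hydrogen. The methylene end C10 joins the methyl-bearing C3, and the substituted end C8 joins the hydrogen-bearing C1. C10-C8 drops to a single bond. Around the azine ring, C3-N2, C3-N6, N7-C1 and C4-C1 each drop to a single bond, and N2-N7 and N6-C4 each rise to a double bond. The product `CC[C@:8]1(C)[CH2:10][C@:3]2(C)[N:6]=[CH:4][C@H:1]1[N:7]=[N:2]2` is bicyclic: C3 and C1 are now bridgeheads, linked by three bridges of two atoms each, N2-N7, N6-C4 and C10-C8. C3 bears its methyl group with N2, N6 and C10; C1 bears its hydrogen with N7, C4 and C8; C8 is a quaternary carbon. On geometries from B3LYP-D3(BJ)/def2-SVP throughout: electronic energies in the gas phase, with barriers from the separated molecules. This step's barrier reads 17.3 kcal/mol at B3LYP-D3(BJ)/def2-SVP and 20.6 kcal/mol at ωB97M-V/def2-TZVP, a move by +3.3 kcal/mol. Eight of ten of the 221 steps of its class computed alike show a move between +3.2 kcal/mol and +6.0 kcal/mol, with a median of +4.2 kcal/mol: this step lies inside that span. For a next step of this class computed alike: add the class's median to the barrier at B3LYP-D3(BJ)/def2-SVP and allow for 1.8 kcal/mol: so near the sum came to the barrier at ωB97M-V/def2-TZVP in eight of ten or more of these steps. For this step the sum is 21.5 kcal/mol and the barrier at ωB97M-V/def2-TZVP 20.6 kcal/mol: 0.9 kcal/mol apart, within the allowance.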